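`C=[C:6]1O[CH:3]=[C:2](C)[N:1]1N`

The bonds that change lie in a ring of four atoms: C6, N1, C2 and C3. In the reactant `C=[C:6]1O[CH:3]=[C:2](C)[N:1]1N` these four belong to a five-membered ring whose fifth member is an oxygen atom, bonded to both C6 and C3. C6 carries a methylene group outside the ring, C2 a methyl group, and N1 an amino group.

What has to happen is read off the product `C=[C:6]1O[C@H:3]1/[C:2](C)=[N:1]/N`. N1-C6 breaks, which opens the five-membered ring. C6-C3 forms, and with the oxygen atom that already bridges these two carbons a three-membered ring closes. C2-C3, drawn double in the reactant, drops to a single bond. N1-C2, drawn single, rises to a double bond, and the nitrogen atom ends outside any ring, still bearing its amino group.

Three questions are open. How do the breaking and the forming bond stand at points along the way? Where on the path does the transition state lie? And how high is the barrier?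

Two conventions are needed for what comes next. On the bonds, by bond order is meant the Wiberg bond order in the IAO basis, by charge the IAO charge. On the energies, unless something else is named, an energy here is an electronic energy at B3LYP-D3(BJ)/def2-SVP in the gas phase, and a barrier is counted from the minimum at the reactant end of the path.

Does the path pause anywhere between reactant and product? In the calculation, the path runs in one stage.

The place to look now is the pair of distances from C6, one to the nitrogen atom that it gives up and one to the carbon atom that it takes on. How long are the two in the middle of the stretch, and what does the molecule cost there? The computed path shows that 48% into the stretch of the path in which the bonds change, the electronic energy at B3LYP-D3(BJ)/def2-SVP in the gas phase stands at 70.1 kcal/mol above the minimum at the reactant end of the path; C6-C3 is 1.95 Å long (bond order 0.22), N1-C6 is 1.96 Å long (0.54).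

At which points does each of these two bonds reach the midpoint of its change? For the bond that opens the ring, N1-C6 is half changed at 48% of the stretch of the path in which the bonds change. For the bond that closes the small ring, C6-C3 is half changed at 64% of that stretch.

Where does the top of the path lie? According to the calculation, the transition state lies at 63% of that stretch, and judged by how far the bond changes have come, the transition state is central.

How high is that top? The optimised saddle point stands for a 76.7 kcal/mol barrier in electronic energy above the minimum at the reactant end of the path at B3LYP-D3(BJ)/def2-SVP in the gas phase. An energy on the same geometry with the second method yields a 77.7 kcal/mol barrier in electronic energy above the minimum at the reactant end of the path at ωB97M-V/def2-TZVP//B3LYP-D3(BJ)/def2-SVP in the gas phase.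

What remains is the far end of the stretch, where the three-membered ring of C6, C3 and the oxygen atom is to be inspected, along with the distance between C6 and the departed nitrogen atom. There, 100% into the stretch of the path in which the bonds change, the electronic energy at B3LYP-D3(BJ)/def2-SVP in the gas phase stands at 49.6 kcal/mol above the minimum at the reactant end of the path; C6-C3 is 1.50 Å long (bond order 0.94), N1-C6 is 2.28 Å long (0.06).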